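`CC(C)/[CH:6]=[S+:7]/[O-:2].COC(=O)[CH:9]=[CH2:8]`

Five atoms make up the ring in which the bonds change at the saddle point: C6, S7 and O2 from one partner, C8 and C9 from the other, in the reaction `CC(C)/[CH:6]=[S+:7]/[O-:2].COC(=O)[CH:9]=[CH2:8]>>COC(=O)[C@H:9]1[C@H:6](C(C)C)[S:7][O:2][CH2:8]1`. The three-atom partner is `CC(C)/[CH:6]=[S+:7]/[O-:2]`. C6 carries a hydrogen and the isopropyl group and is drawn with a double bond to S7; S7 bears a formal positive charge and a single bond to O2, which bears a formal negative charge. The other partner is `COC(=O)[CH:9]=[CH2:8]`, in which C9 carries a hydrogen and the methyl ester group and is doubly bonded to the methylene end, C8. C6 and O2 are the two ends of the three-atom unit, and C8 and C9 are the two ends of the alkene. Two bonds form: C6-C9 and O2-C8. C6-S7 drops to a single bond, and C9-C8 drops to a single bond. The drawn result is `COC(=O)[C@H:9]1[C@H:6](C(C)C)[S:7][O:2][CH2:8]1`, a ring of five atoms running S7, O2, C8, C9, C6 and back to S7. C9, with the ester group, stands next to C6, with the isopropyl group, and the methylene carbon C8 lies between C9 and O2. S7 ends with two neighbours, C6 and O2, and O2 ends with two, S7 and C8, so both formal charges vanish in the neutral product. The drawn product has two stereocentres, C6 and C9, each with one hydrogen. The ester group and the isopropyl group keep their connections throughout. All of these changes belong to the same step.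

Each number in a solvent rests on single points at the gas-phase geometries, in electronic energy at B3LYP-D3(BJ)/def2-SVP, and is set against the gas phase; the barrier is counted from the complex of the two partners; up to 0.5 kcal/mol counts as about the same. The saddle point in question is exo, with the ester carbonyl group s-trans to the reacting C9-C8 double bond. For this addition the calculation finds a barrier of 12.6 kcal/mol in the gas phase. The ring closed in the product holds one sulfur, one oxygen and three carbon atoms. With the conductor-like model, acetonitrile raises the barrier by 1.0 kcal/mol; toluene raises it by 0.5 kcal/mol: the second counts as about the same as in the gas phase. With SMD, acetonitrile raises the barrier by 0.5 kcal/mol; toluene raises it by 0.2 kcal/mol: both count as about the same as in the gas phase. The conductor-like model and SMD lie within 0.5 kcal/mol of each other in the barrier, for each solvent. By charge is meant the IAO charge. The labelled atoms are C6, S7 and O2 of the three-atom partner and C8 and C9 of the alkene as drawn, and at them C6-C9 and O2-C8 form while C6-S7 and C9-C8 drop to single bonds. The labelled atoms bear 0.49 e less charge, whatever its sign, at the transition state than at the reactant end of the path. In every 100 steps computed alike whose labelled atoms bear over 0.10 e less charge, signs aside, at the transition state, acetonitrile in the conductor-like model lowers the barrier in 31, raises it in 34 and leaves it about the same in 35: this step belongs to the 34 with the higher barrier; in SMD acetonitrile leaves this step's barrier about the same. A basis as small as def2-SVP describes oxidised sulfur poorly. B3LYP-D3(BJ)/def2-SVP puts this step's gas-phase barrier too low: on the same geometries ωB97M-V/def2-TZVP gives 20.7 kcal/mol.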